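`CS[C:1](=[S:2])[O:4][C@H:9](C(F)(F)F)[CH2:8][N+](=O)[O-]`

Six atoms make up the ring in which the bonds change: H8, S2, C1, O4, C9 and C8, with H8 closing the ring between C8 and S2. With labels on these atoms other than the hydrogen, the step reads `CS[C:1](=[S:2])[O:4][C@H:9](C(F)(F)F)[CH2:8][N+](=O)[O-]>>CS[C:1]([SH:2])=[O:4].O=[N+]([O-])/[CH:8]=[CH:9]\C(F)(F)F`.

The step drawn here, read from left to right, is a Chugaev elimination.

In the reactant, C1 carries the methylsulfanyl group, a double bond to S2 and a single bond to O4. O4 links C1 to C9, and C9 bears the trifluoromethyl group and one hydrogen. C9 is bonded to C8, which bears the nitro group and two hydrogens, one of them H8.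

Two molecules stand on the right. One keeps C1 with its methylsulfanyl group, and now S2 carries H8 while O4 is doubly bonded to C1. The other holds C8 and C9 joined by a double bond, with the nitro group on C8 and the trifluoromethyl group on C9.

Read off the drawing, H8-S2 forms, H8-C8 breaks and C9-O4 breaks. C8-C9 rises to a double bond, O4-C1 rises to a double bond, and C1-S2 drops to a single bond.

Along the path, unless something else is named, an energy here is an electronic energy at B3LYP-D3(BJ)/def2-SVP in the gas phase and a barrier is counted from the minimum at the reactant end of the path. Throughout, by bond order is meant the Wiberg bond order in the IAO basis. The atoms to look at are H8, bonded to C8 in the reactant, S2 across the ring from it, and O4, bonded to C9. 4% into the stretch of the path in which the bonds change, the electronic energy at B3LYP-D3(BJ)/def2-SVP in the gas phase stands at 17.2 kcal/mol above the minimum at the reactant end of the path; H8-S2 is 2.17 Å long (bond order 0.07), H8-C8 is 1.10 Å long (0.85), C9-O4 is 1.46 Å long (0.90).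

Where does the transition state lie? 52% of the stretch of the path in which the bonds change lies before the transition state.

How high does the transition state stand? The climb to it comes out as a barrier of 42.1 kcal/mol at B3LYP-D3(BJ)/def2-SVP in the gas phase, in electronic energy, above the minimum at the reactant end of the path, beside a barrier of 47.4 kcal/mol at ωB97M-V/def2-TZVP//B3LYP-D3(BJ)/def2-SVP in the gas phase, in electronic energy, above the minimum at the reactant end of the path.

How far have the bonds that form and break come at the transition state? The three forming and breaking bonds have made 58% of their change in bond order at the transition state, on average: by that measure (under 40% early, over 60% late) it is central; where it lies on the way, in per cent of the stretch, is another measure. The path runs in one stage.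

Then the atoms to look at are again H8 with S2 and C8, and the pair C9 and O4. 98% into the stretch of the path in which the bonds change, the electronic energy at B3LYP-D3(BJ)/def2-SVP in the gas phase stands at 28.4 kcal/mol above the minimum at the reactant end of the path; H8-S2 is 1.35 Å long (bond order 0.94), H8-C8 is 2.08 Å long (0.03), C9-O4 is 2.14 Å long (0.12).

At 98% of that stretch the path is not yet at its end: the energy there lies 17.4 kcal/mol above the minimum at the product end of the path. The step carries an 11.0 kcal/mol reaction energy at B3LYP-D3(BJ)/def2-SVP in the gas phase, in electronic energy, between the minima at the two ends of the path.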